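Study notes, for later me. First reaction: `[H]/N=C(/C)[CH-:13]/[NH+:12]=[N:8]/[H].[CH4:5]>>[H]/N=C(/C)[CH2:13][NH:12][NH:8][CH3:5]`. Second reaction: `[H]/[N:11]=[CH:4]\C.C[C:6](=O)[C:1](N)=O>>C[C:6](=O)[NH:11][C@@H:4](C)[C:1](N)=O`. Between the reaction of methane with the charged nitrogen chain and the reaction of the imine with the keto amide, which has the higher barrier, and does that order stay the same from electronic energy to free energy?

Start with the first reaction. The chain is `[H]/N=C(/C)[CH-:13]/[NH+:12]=[N:8]/[H]`, and methane is `[CH4:5]`. Walk along the chain: a nitrogen with its hydrogen, double-bonded to a carbon that bears a methyl group, then C13, then N12, then N8. C13 has one hydrogen and a formal minus charge. N12 has one hydrogen and a formal plus charge, and it is double-bonded to N8, which ends the chain with a hydrogen of its own. So the drawing has a pair of opposite charges on neighbouring atoms, with a nitrogen-nitrogen double bond right beside them. Methane offers C5 and its four hydrogens, and one of these is named H5.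

Now the changes. C5-H5 breaks. C13-H5 forms: H5 ends on the carbon that carried the minus charge. C5-N8 forms: the rest of methane is now a methyl group at the other end of the chain. N12-N8 drops to a single bond. Two bonds form and one breaks. The product is `[H]/N=C(/C)[CH2:13][NH:12][NH:8][CH3:5]`, an open chain with no formal charges. C13 now has two hydrogens, N12 and N8 have one each, and C5 is bonded to N8 and keeps three hydrogens. The imine end, with its methyl group and the hydrogen on its nitrogen, reads the same on both sides of the arrow. At the transition state the reacting atoms form a ring of five atoms: C13, N12, N8, C5 and H5.

Turn to the second reaction. The imine is `[H]/[N:11]=[CH:4]\C`: N11 carries a hydrogen and is double-bonded to C4, and C4 carries a hydrogen and a methyl group. The keto amide is `C[C:6](=O)[C:1](N)=O`. C6 is the ketone carbon, with a methyl group and an oxygen. C1 is the amide carbon, with an oxygen and an amino nitrogen. C1 and C6 are bonded directly to each other.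

The changes here: C1-C6 breaks. C1-C4 forms, and C6-N11 forms. C4-N11 drops to a single bond. Again two bonds form and one breaks. The product is `C[C:6](=O)[NH:11][C@@H:4](C)[C:1](N)=O`. C6, with its methyl group and oxygen, is now an acetyl group on N11, and N11 keeps its hydrogen. The old amide group, C1 with its oxygen and amino nitrogen, is now bonded to C4. C4 bears four different groups, namely a hydrogen, a methyl group, N11 and C1, and the drawing marks its configuration. The ketone is gone, and the product holds two amide groups. At the transition state the reacting atoms form a ring of four atoms: C1, C4, N11 and C6. Every hydrogen in this drawing stays on the atom that held it at the start.

Now the two drawings against each other. In each, a single bond is cut and its two ends go to the two ends of a stretch holding a double bond: three atoms long in the first reaction, two atoms long in the second. In each, a new bond from carbon to nitrogen appears. The cut bond runs from carbon to hydrogen in the first reaction and between two carbons in the second.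

On the pairing itself, in the first reaction a hydrogen is among the atoms whose bonds form or break, in the second reaction none is; both start from two molecules and end as one; the two are paired because their electronic barriers lie within 5.0 kcal/mol, their heavy atoms within three, they share no molecule and are not of one class. The drawings differ in much else: formal charges in the first reaction and none in the second, a ring of five against a ring of four at the transition state, an open chain with a nitrogen-nitrogen single bond against a product with two amide groups.

Each barrier is counted from the separated molecules; all stand at ωB97M-V/def2-TZVP on geometries from B3LYP-D3(BJ)/def2-SVP in the gas phase. A frequency calculation at B3LYP-D3(BJ)/def2-SVP gives the zero-point and thermal terms; the temperature is 298.15 K. From electronic energy to free energy, the first reaction's barrier in kcal/mol reads 54.2 (electronic energy), 53.8 (zero-point energy added), 52.7 (enthalpy), 62.7 (free energy, harmonic, 1 atm), 61.2 (free energy, low modes after Grimme, 1 M). From electronic energy to free energy, the second reaction's barrier in kcal/mol reads 52.9 (electronic energy), 53.8 (zero-point energy added), 53.0 (enthalpy), 66.9 (free energy, harmonic, 1 atm), 65.0 (free energy, low modes after Grimme, 1 M). From 1 atm to 1 M both free-energy barriers fall by 1.9 kcal/mol at 298.15 K (RT ln 24.46): in each reaction two molecules become one saddle point. The low modes' treatment after Grimme moves the first reaction's barrier by about +0.3 and the second's by about 0.0 kcal/mol in the last step, apart from the standard state. The first reaction's barrier is the higher by 1.3 kcal/mol in electronic energy and the lower by 3.8 kcal/mol in free energy (low modes after Grimme, 1 M): the two have changed places. Step by step, the first reaction's barrier less the second's changes by -1.3 with zero-point energy, by -0.3 on the way to enthalpy, by -3.9 on the way to free energy and by +0.4 kcal/mol in the last step; a plus raises the first reaction's barrier against the second's. The largest of the four parts is that of the step to free energy; in 42 of every 100 pairs of this kind (a hydrogen at the changing bonds in one reaction alone; both from two molecules to one) chosen as this one is, computed alike, in which one step leads at all, the same step leads. From enthalpy to free energy (harmonic, 1 atm) the second reaction's barrier shifts by +13.9 and the first reaction's by +10.0 kcal/mol; 3.9 kcal/mol lies between the two steps, and the higher one is the second reaction's. The first reaction: translation +10.0, rotation +2.6, vibrations -2.6 kcal/mol: together the step of +10.0 kcal/mol from enthalpy to free energy (harmonic, 1 atm). Of the second reaction's step of +13.9 kcal/mol from enthalpy to free energy (harmonic, 1 atm), translation gives +10.7, rotation +5.8, the vibrations -2.6 kcal/mol. The gap between the two steps comes from the motion of whole molecules (translation and rotation): 3.9 kcal/mol; in the vibrations the two steps differ by no more than 0.5 kcal/mol; the larger of the two differences comes from the motion of whole molecules in 82 of 100 pairs of this kind in which this step leads. In this pair, as in 67 of 100 of its kind, the lower zero-point step is that of the reaction with a hydrogen among the atoms whose bonds form or break; here every pair of the kind is counted, whichever step leads, and only the two zero-point steps are compared.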